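The question is which bonds the step `C/C(c1ccco1)=[C:3]1/[CH2:7][C:5](=O)[O:1]1>>CC(c1ccco1)=[C:3]=[CH2:7].O=[C:5]=[O:1]` breaks and which it changes, and between which labelled atoms.

A methyl group and a furan ring, attached through the carbon beside the furan oxygen, sit on the exocyclic carbon that is double-bonded to C3. The reactant `C/C(c1ccco1)=[C:3]1/[CH2:7][C:5](=O)[O:1]1` holds a four-membered ring of O1, C3, C7 and C5. C3 bears no hydrogen, C7 is a methylene carbon, and C5 carries a carbonyl oxygen and is bonded to O1.

The step drawn here, read from left to right, is a loss of carbon dioxide from a 4-alkylidene beta-lactone to an allene.

The right side shows two separate molecules. The allene `CC(c1ccco1)=[C:3]=[CH2:7]` has a chain that runs from the methylene end C7 through C3 to the carbon with the methyl group and the furan ring. The second product, `O=[C:5]=[O:1]`, is carbon dioxide, in which C5 is bonded to O1 and to the carbonyl oxygen of the reactant.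

The bonds C7-C5 and O1-C3 break, and this opens the ring in two places. No pair of atoms that stands unbonded on the left is bonded on the right. C7-C3 rises to a double bond, and C3 then has two double bonds, one to C7 and one to the carbon bearing the methyl group. C5-O1 rises to a double bond, and C5 then has two double bonds to oxygen.

Reaction energies are differences between the separate, relaxed molecules of the two sides; the energies are electronic, in the gas phase; the geometries come from B3LYP-D3(BJ)/def2-SVP and stay the same at both levels. This step's reaction energy reads 3.7 kcal/mol at B3LYP-D3(BJ)/def2-SVP and -2.6 kcal/mol at B3LYP-D3(BJ)/def2-TZVP; that is a shift of -6.3 kcal/mol; the reaction energy's sign turns between the two levels. Over 60 counted steps of this class, the shift has its median at -6.2 kcal/mol; -7.3 kcal/mol to -5.8 kcal/mol holds eight of ten; among those counted, this step lies inside that span. For a further step in this class, the reaction energy at B3LYP-D3(BJ)/def2-TZVP is estimated as the one at B3LYP-D3(BJ)/def2-SVP less 6.2 kcal/mol, give or take 1.1 kcal/mol (how far the span above reaches from its median); such a margin covers the move from one level to the other and says nothing of the error left at the second. This step by the rule: 3.7 kcal/mol less 6.2 kcal/mol comes to -2.5 kcal/mol, against -2.6 kcal/mol at B3LYP-D3(BJ)/def2-TZVP, a gap of 0.1 kcal/mol, inside the margin. For steps of this kind the more reliable ωB97M-V/def2-TZVP puts the reaction energy about 6 kcal/mol higher than B3LYP-D3(BJ)/def2-TZVP does, which would make it about +3 kcal/mol for this step. Whether the step is uphill or downhill therefore depends on the level.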